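Bonds to make, read off `N#CC[N:4]=[N+:7]=[N-:2].N#C[CH:5]=[CH2:9]>>N#CC[N:4]1[N:7]=[N:2][C@@H:5](C#N)[CH2:9]1`: N4-C9 forms and N2-C5 forms. As drawn, from left to right, this step is a 1,3-dipolar cycloaddition of an azide to an alkene. Nothing breaks outright: N4-N7 drops to a single bond, and C9-C5 drops to a single bond.

The azide `N#CC[N:4]=[N+:7]=[N-:2]` is a chain of three nitrogens, N4, N7 and N2, with N7 in the middle. As drawn, N4 is double-bonded to N7 and N7 is double-bonded to N2. N7 carries the formal plus charge and N2 the formal minus charge. N2 is the terminal atom, bonded to N7 and nothing else. N4 is the other end of the chain and carries the substituent: a methylene group with a cyano group on it. That methylene carbon and its cyano group are bystanders, with none of their bonds changing.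

The alkene `[CH2:9]=[CH:5]C#N` is acrylonitrile, with its double bond between C5 and C9. C5 bears one hydrogen and a cyano group. C9 is the unsubstituted methylene end, with two hydrogens. The pairing as drawn: N4 with the methylene end C9, N2 with the cyano-bearing C5.

The product `N#CC[N:4]1[CH2:9][C@H:5](C#N)[N:2]=[N:7]1` holds a new ring of five atoms, N4, N7, N2, C5 and C9, closed by the new bonds N4-C9 and N2-C5. N4 now bears N7, C9 and the cyanomethyl substituent. N7 has no substituent, bonded to N4 and N2 alone, and N2 bears N7 and C5. C5 bears N2, C9, its cyano group and its hydrogen, and is drawn as a stereocentre. The formal charges are gone.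

In this class two molecules meet at the saddle point; level, geometries and harmonic frequencies: B3LYP-D3(BJ)/def2-SVP, gas phase; both barriers count from the separated molecules. Vibrations keep half a quantum each even at absolute zero: the zero-point energy; its change on the way to the saddle point goes into the barrier. In electronic energy 11.8 kcal/mol, with zero-point energy 13.1 kcal/mol: this reaction's correction comes to +1.3 kcal/mol. Over 470 counted reactions of the class: a median of +1.1 kcal/mol, +0.9 kcal/mol to +1.4 kcal/mol for four in five. What to try on a further reaction of the class: add 1.1 kcal/mol, allow a margin of 0.3 kcal/mol; at least four cases in five stayed inside that. Here: 11.8 kcal/mol plus 1.1 kcal/mol makes 12.9 kcal/mol, against 13.1 kcal/mol computed: 0.2 kcal/mol apart, inside the margin.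

How often such an estimate holds was counted on some computed cases of the class; for further cases it may hold less often.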